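`C[N+:1](C)([O-:5])[CH2:3]/[CH:4]=[CH:8]/C1CC1>>C[N:1](C)[O:5][C@@H:8](C1CC1)[CH:4]=[CH2:3]`

`C[N+:1](C)([O-:5])[CH2:3]/[CH:4]=[CH:8]/c1ccccc1>>C[N:1](C)[O:5][C@H:8](c1ccccc1)[CH:4]=[CH2:3]`

The two reactions drawn here belong to one class: read from left to right, each is a [2,3]-Meisenheimer rearrangement of an allylic amine oxide.

The cyclopropyl member and the phenyl member share the same reacting core. Each starting molecule is an amine oxide: N1 carries two methyl groups, a formal positive charge and the negatively charged oxygen O5, and its remaining bond runs to C3, the methylene end of an allyl chain. That chain has a double bond between C4 and C8. The drawings show the same changes in both reactions. C8-O5 forms and C3-N1 breaks. Along the chain, C8-C4 drops to a single bond and C4-C3 rises to a double bond. N1 and O5 stay joined throughout. The one group that differs sits on C8, directly on an atom that gains a bond. In the cyclopropyl member that group is a cyclopropyl ring, and in the phenyl member it is a phenyl ring. Both rings lie outside the bonds that change and come through the reaction untouched as drawn. Each product is neutral: N1 keeps its two methyl groups and is singly bonded to O5, O5 is bonded to C8, and C8 carries a hydrogen, the ring group and a vinyl group made of C4 and C3.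

Gaps of 1.0 kcal/mol or less are left uncalled; both levels use one set of geometries, optimised at B3LYP-D3(BJ)/def2-SVP; the barriers are given in electronic energy, in the gas phase; the two barriers have the same kind of zero: the reactant at its lowest located minimum.

At B3LYP-D3(BJ)/def2-SVP one finds a barrier of 9.9 kcal/mol for the cyclopropyl member and of 10.7 kcal/mol for the phenyl member: 0.8 kcal/mol apart, and so too close to call.

The barriers at ωB97M-V/def2-TZVP are 20.1 kcal/mol for the cyclopropyl member and 22.5 kcal/mol for the phenyl member: the two lie 2.4 kcal/mol apart, and the cyclopropyl member has the lower barrier.

The change from B3LYP-D3(BJ)/def2-SVP to ωB97M-V/def2-TZVP moves the cyclopropyl member's barrier by +10.2 kcal/mol and the phenyl member's by +11.8 kcal/mol; the gap between the two, counted as the phenyl member's barrier less the cyclopropyl member's, changes from +0.8 kcal/mol to +2.4 kcal/mol, by 1.6 kcal/mol.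

Among 128 counted pairs that 81 reactions of the class form, a barrier's move has a median size of 11.0 kcal/mol, a gap's move one of 1.1 kcal/mol, and eight of ten gaps move by no more than 1.8 kcal/mol; of the 64 pairs whose gap is called at B3LYP-D3(BJ)/def2-SVP, the order at ωB97M-V/def2-TZVP is the same in 54, the reverse in none and too close to call in 10; the class's count takes in this pair too.

For a further pair of this class, the gap at ωB97M-V/def2-TZVP is estimated as the gap at B3LYP-D3(BJ)/def2-SVP, plus or minus 1.8 kcal/mol in eight cases of ten; the barriers themselves move at least twice as far: 11.0 kcal/mol in the median against 1.1 kcal/mol; the 1.8 kcal/mol comes from the spread of the gaps' moves and says nothing of the error of either level.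

This pair's gap moves by 1.6 kcal/mol, within the allowance of 1.8 kcal/mol; too close to call at B3LYP-D3(BJ)/def2-SVP, the pair's order is called at ωB97M-V/def2-TZVP: the cyclopropyl member has the lower barrier.

How often such an estimate holds was counted on some computed cases of the class; for further cases it may hold less often.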